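The molecule at the reactant end of the path holds a closed four-membered ring of carbon atoms, with a furan ring as its one substituent. The step as drawn is `O=[C:2]1[CH:4]=[C:8](c2ccoc2)[CH2:6]1>>O=[C:2]=[CH:4][C:8](c1ccoc1)=[CH2:6]`. Walking round the ring on the left of the arrow: C2 carries the carbonyl oxygen and is bonded to C4 and C6, C4 bears one hydrogen and shares the ring's double bond with C8, C8 holds the furan ring, and C6 is a methylene carbon bonded to C8 and C2. On the right of the arrow the ring of four is gone. A chain runs from the oxygen through C2 and C4 to C8, C2 has double bonds to the oxygen and to C4, and C6 stands as a terminal methylene group, doubly bonded to C8, which keeps the furan ring.

The bond drawn to break is C2-C6. C2-C4 rises to a double bond, C8-C6 rises to a double bond, and C4-C8 drops to a single bond.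

As drawn, from left to right, this step is an electrocyclic ring opening of a cyclobutenone to a vinylketene.

Now to the path itself. What follows is electronic energy at B3LYP-D3(BJ)/def2-SVP in the gas phase, with each barrier counted from the minimum at the reactant end of the path, wherever nothing else is named. Bond orders are Wiberg bond orders in the IAO basis.

The bond to look at is C2-C6, between the carbonyl carbon and the methylene carbon. What length and bond order does it have near the start of the stretch in which the bonds change? The point at 2% of the stretch of the path in which the bonds change has an electronic energy at B3LYP-D3(BJ)/def2-SVP in the gas phase of 7.5 kcal/mol above the minimum at the reactant end of the path, with 1.66 Å for C2-C6 (bond order 0.87).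

What are the length and bond order of C2-C6 further along the stretch? The point at 49% of that stretch has an energy of 24.4 kcal/mol, with 2.06 Å for C2-C6 (bond order 0.51). The point at 49% of that stretch is not the path's end: its energy stands 23.7 kcal/mol above the minimum at the product end of the path. The calculation gives a reaction energy of 0.7 kcal/mol at B3LYP-D3(BJ)/def2-SVP in the gas phase, in electronic energy, between the minima at the two ends of the path.

At what place on the way is C2-C6 half changed? C2-C6 is half changed at 51% of the stretch of the path in which the bonds change.

How high is the saddle point of this path? The climb comes out as a barrier of 24.8 kcal/mol at B3LYP-D3(BJ)/def2-SVP in the gas phase, in electronic energy, above the minimum at the reactant end of the path. Beside it stands a barrier of 27.2 kcal/mol at ωB97M-V/def2-TZVP//B3LYP-D3(BJ)/def2-SVP in the gas phase, in electronic energy, above the minimum at the reactant end of the path.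

Where does the transition state lie? The transition state lies at 55% of the stretch of the path in which the bonds change. The path runs in one stage.

How far has the breaking bond C2-C6 gone in its bond order at that place? At the transition state the breaking bond stands at 55% of its change in bond order; under 40% counts as early and over 60% as late, so it is central; the per cent of the stretch measures something else, the place on the way.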